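The drawing comes first: `CC(C)C[C:4](=O)[O:7]/[CH:3]=[CH:9]\[CH:8]=[N:2]\C>>CC(C)C[C:4](=O)[N:2](C)/[CH:8]=[CH:9]\[CH:3]=[O:7]`. On the left, C4 is a carbonyl carbon that carries an isobutyl group and O7. O7 sits on C3, and C3 is double-bonded to C9. C9 is joined to C8, and C8 is double-bonded to N2, which carries a methyl group. The acyl group therefore starts at the oxygen end of a chain running O7, C3, C9, C8, N2, with the nitrogen at the other end. On the right, C4 sits on N2, the methyl group is still on N2, and O7 is now the oxygen of an aldehyde at C3.

As drawn, from left to right, this step is a 1,5-shift of an acyl group from oxygen to nitrogen.

Reading the two sides against each other, N2-C4 forms and O7-C4 breaks. The chain between them changes its bonds as well: C8-C9 rises to a double bond, C3-O7 rises to a double bond, N2-C8 drops to a single bond and C9-C3 drops to a single bond.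

Before I plan around this step, I want four things answered. How high is the barrier? From which starting point is it counted? How much does the number move with the method, and how much with the solvent? Where does the step end up in energy?

One saddle point can carry several numbers, all correct, and each needs its label. Throughout this text, energies are given in electronic energy at ωB97M-V/def2-TZVP//B3LYP-D3(BJ)/def2-SVP in the gas phase, unless something else is named, and a barrier is counted from the reactant at its lowest located minimum. The saddle point of this step stands at a 15.2 kcal/mol barrier in electronic energy above the reactant at its lowest located minimum at ωB97M-V/def2-TZVP//B3LYP-D3(BJ)/def2-SVP in the gas phase.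

Now the starting point of the count. The minimum at the reactant end of the path is a starting point of its own. Counted from there, the same saddle point comes out at a 10.4 kcal/mol barrier in electronic energy above the minimum at the reactant end of the path at ωB97M-V/def2-TZVP//B3LYP-D3(BJ)/def2-SVP in the gas phase.

Next, keep the structures and change the method. On the geometries optimised at B3LYP-D3(BJ)/def2-SVP, the saddle point's and those of the minima on both sides, the barrier in electronic energy above the reactant at its lowest located minimum in the gas phase comes to 12.1 kcal/mol at B3LYP-D3(BJ)/def2-SVP, 14.7 kcal/mol at ωB97X-D/6-311+G(d,p), 15.8 kcal/mol at ωB97X-D/def2-TZVP and 15.2 kcal/mol at ωB97M-V/def2-TZVP. Two of those gaps deserve a line of their own. In electronic energy in the gas phase, the change from B3LYP-D3(BJ)/def2-SVP to ωB97X-D/6-311+G(d,p)//B3LYP-D3(BJ)/def2-SVP raises the barrier, counted from the reactant at its lowest located minimum, by 2.6 kcal/mol. Likewise, in electronic energy in the gas phase, the change from B3LYP-D3(BJ)/def2-SVP to ωB97X-D/def2-TZVP//B3LYP-D3(BJ)/def2-SVP raises the barrier, counted from the reactant at its lowest located minimum, by 3.7 kcal/mol.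

Last comes the solvent, which I have to pick anyway. What does a continuum around the molecule do to the count? For the polar choice, going from the gas phase to a conductor-like polarizable continuum model of acetonitrile at B3LYP-D3(BJ)/def2-SVP, in electronic energy, lowers the barrier, counted from the reactant at its lowest located minimum, by 1.6 kcal/mol. With the second model, going from the gas phase to the SMD (solvation model based on density) continuum model of acetonitrile at B3LYP-D3(BJ)/def2-SVP, in electronic energy, lowers the barrier, counted from the reactant at its lowest located minimum, by 1.6 kcal/mol. For the other solvent, going from the gas phase to a conductor-like polarizable continuum model of toluene at B3LYP-D3(BJ)/def2-SVP, in electronic energy, moves the barrier, counted from the reactant at its lowest located minimum, by 0.7 kcal/mol, which counts as about the same.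

Where does the step lead? The step shows a -6.9 kcal/mol reaction energy in electronic energy between the minima at the two ends of the path at B3LYP-D3(BJ)/def2-SVP in the gas phase. The reaction has a -4.9 kcal/mol reaction energy in electronic energy between the minima at the two ends of the path at ωB97M-V/def2-TZVP//B3LYP-D3(BJ)/def2-SVP in the gas phase.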